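The forecaster reasoned that this step is a shift of one carbon from one neighbour to another, and that such a shift would contract the ring. The drawn structures are the reactant `O=[C:3]1[CH:8]=[CH:1][NH:9][C:2]1(O)O` and the product `O=[C:3]=[CH:8][CH:1]1[NH:9][C:2]1(O)O`. In the reactant, C2 bears two hydroxyl groups and belongs to a ring of five atoms with C3, C8, C1 and N9. In the product, C2 belongs to a ring of three atoms with C1 and N9, and C3 stands outside that ring, double-bonded to its oxygen and to C8. Between the two pictures C2-C1 forms and C2-C3 breaks. The reacting atoms C2, C3, C8 and C1 form a ring of four atoms at the saddle point.

The forecaster argued that the nitrogen lone pair of the reactant feeds through C1 and C8 into the carbonyl group, and that this stabilising arrangement would have to be given up. It reasoned that a three-membered ring and a ketene should both be costly to make, so the step was expected to be strongly uphill. From that the forecaster inferred that the barrier should be high and that the transition state should lie close to the product. The forecaster pictured C2 bridging C1 and C3 at the saddle point, so the two partial bonds were expected to be of comparable length. The forming bond was expected to be somewhat the longer one, because the forecaster held that C1 would still have to rehybridise. The forecaster thought that the hydroxyl groups on C2 and the nitrogen lone pair would help a little, but it judged that neither would make up for what is given up.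

The geometry comes next. The calculation gives lengths of 1.91 Å for C2-C1 and 2.31 Å for C2-C3 at the transition state. On the meaning of the electronic quantities: charges are IAO charges and bond orders are Wiberg bond orders in the IAO basis, at B3LYP-D3(BJ)/def2-SVP on the data set's geometries. At the saddle point the calculation gives a bond order of 0.47 for C2-C1 at the transition state and a bond order of 0.21 for C2-C3. On how much of its change each has made: C2-C1 has made 51% of its change in bond order, and C2-C3 has made 76% of its change in bond order. The carbon chain that becomes the ketene shows a bond order of 1.55 for C3-C8 and a bond order of 1.16 for C1-C8. The calculation also gives a synchronicity of 0.80 at the transition state.

The question of height needs a convention: unless something else is named, an energy here is an electronic energy at B3LYP-D3/TZVP in the gas phase, and a barrier is counted from the reactant as the data set optimised it on its own. The energies are the RGD1 data set's own, at B3LYP-D3/TZVP; the set assigned the saddle point to this reaction with a trained classifier and reports no path followed from it at a DFT level; bond orders and charges are ours, at B3LYP-D3(BJ)/def2-SVP on the data set's geometries. The calculation gives an 85.4 kcal/mol barrier in electronic energy at B3LYP-D3/TZVP in the gas phase (above the reactant as the data set optimised it on its own). Between the two sides it gives a reaction energy of 37.4 kcal/mol in electronic energy at B3LYP-D3/TZVP in the gas phase (between the molecules of the two sides, each as the data set optimised it on its own). For the back reaction it gives a 48.1 kcal/mol reverse barrier in electronic energy at B3LYP-D3/TZVP in the gas phase (above the product as the data set optimised it on its own).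

The verdicts can now be taken guess by guess. On the height: the blind forecast of 55.0 kcal/mol for the barrier in electronic energy at B3LYP-D3/TZVP in the gas phase (above the reactant as the data set optimised it on its own) came out 30.4 kcal/mol too low. On the forming bond: the blind forecast of 1.95 Å for C2-C1 at the transition state came out 0.04 Å too long, which counts as a hit. On the breaking bond: the forecast of 1.85 Å for C2-C3 came out 0.46 Å too short. On the position of the saddle point: the blind forecast that the transition state would be late holds: the saddle point is late.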